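`C[O:3][C@H:5](C)[N:6](C)[OH:8]`

The bonds change in a ring of four atoms: O3, C5, N6 and O8. In the reactant `C[O:3][C@H:5](C)[N:6](C)[OH:8]`, C5 and N6 are bonded to each other, and each carries one oxygen. C5 holds the methoxy oxygen O3, and N6 holds the hydroxyl oxygen O8. In the product `C[O:3][N:6](C)[C@H:5](C)[OH:8]`, C5 and N6 are bonded as they were, and the two oxygens have changed places.

Which bonds does that exchange ask for? Two bonds break, C5-O3 and N6-O8. Two bonds form, N6-O3 and C5-O8. The whole step reads `C[O:3][C@H:5](C)[N:6](C)[OH:8]>>C[O:3][N:6](C)[C@H:5](C)[OH:8]`.

What sits around the ring? C5 bears a methyl group and a hydrogen, N6 bears a methyl group, O3 bears a methyl group, and O8 bears a hydrogen. None of these groups changes its own attachment between the two sides. Each oxygen is bonded to one ring neighbour in the reactant and to the other ring neighbour in the product.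

How far apart are the four pairs of atoms at the saddle point? The calculation gives 1.98 Å for N6-O8 and 1.93 Å for C5-O3 and 2.03 Å for N6-O3 and 1.89 Å for C5-O8 at the transition state.

How much bonding is there at these distances? A word on the terms comes beforehand: by bond order is meant the Wiberg bond order in the IAO basis, by charge the IAO charge, at B3LYP-D3(BJ)/def2-SVP on the data set's geometries. For the two breaking bonds, the bond order of N6-O8 at the transition state, 0.39, and that of C5-O3, 0.34, are about the same. For the two forming bonds, the bond order of N6-O3 at the transition state, 0.36, and that of C5-O8, 0.39, are about the same.

How far has each bond come, counted between its reactant and product values? On the breaking bonds the calculation finds that N6-O8 has made 63% of its change in bond order at the transition state, and C5-O3 has made 66% of its change in bond order. On the forming bonds, N6-O3 has made 37% of its change in bond order, and C5-O8 has made 39% of its change in bond order.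

How do breaking and forming compare at each of the two ring atoms that exchange partners? At the nitrogen, N6-O8 is further along than N6-O3 at the transition state. At the carbon the calculation finds that at the transition state, C5-O3 is further along than C5-O8. Between the two new bonds, at the transition state, C5-O8 and N6-O3 are about equally far along.

Where does the charge sit in this ring? The two oxygens carry a charge of -0.49 e on O3 at the transition state and a charge of -0.61 e on O8. The two atoms between them carry a charge of 0.25 e on C5 and a charge of -0.05 e on N6.

Which side does the saddle point look like? Over the whole ring, on average the four forming and breaking bonds stand at 51% of their change in bond order, and the calculation finds that this is a central transition state.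

Now the energies, and their convention: energies are given in electronic energy at B3LYP-D3/TZVP in the gas phase, unless something else is named, and a barrier is counted from the reactant as the data set optimised it on its own. The energies are the RGD1 data set's own, at B3LYP-D3/TZVP; the set assigned the saddle point to this reaction with a trained classifier and reports no path followed from it at a DFT level; bond orders and charges are ours, at B3LYP-D3(BJ)/def2-SVP on the data set's geometries. The data set lists this step in the opposite direction: the side told here as the reactant is the one that it lists as the product, and the barrier told here is counted from the data set's own energies of the saddle point and of that side.

How high is the climb to this four-membered ring? The calculation gives a 71.0 kcal/mol barrier in electronic energy at B3LYP-D3/TZVP in the gas phase (above the reactant as the data set optimised it on its own).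

How do the two sides compare? The calculation gives a -4.0 kcal/mol reaction energy in electronic energy at B3LYP-D3/TZVP in the gas phase (between the molecules of the two sides, each as the data set optimised it on its own).

And the way back? The calculation gives a reverse barrier in electronic energy at B3LYP-D3/TZVP in the gas phase (above the product as the data set optimised it on its own) that comes to 75.0 kcal/mol.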